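`C=C(C)/[CH:5]=[CH:8]\[CH:1]=[CH:7]/[CH2:6]C`

In the reactant, C6 carries a methyl group and the hydrogen H6, and it is bonded to C7 of a chain of alternating double and single bonds. C5, at the other end of that chain, carries an isopropenyl group. The reaction as drawn is `C=C(C)/[CH:5]=[CH:8]\[CH:1]=[CH:7]/[CH2:6]C>>C=C(C)[CH2:5]/[CH:8]=[CH:1]\[CH:7]=[CH:6]\C`. The step drawn here, read from left to right, is a [1,5]-sigmatropic hydrogen shift. H6-C6 breaks and H6-C5 forms in the same step; C6-C7 rises to a double bond, C1-C8 rises to a double bond, C7-C1 drops to a single bond and C8-C5 drops to a single bond.

From the structures alone, the methyl on C6 should make the H6-C6 bond slightly cheaper to loosen. The cis,cis triene at the start should also push the barrier down a little. The forecaster reasoned that the isopropenyl group would give up part of its conjugation with the diene, and that this loss would push the barrier back up. The forecaster argued that the product would have a conjugated diene and an isolated alkene in place of a fully conjugated triene. That lost conjugation should cost energy. A trans double bond at C6-C7 should win part of it back. The forecaster concluded that the step would end slightly uphill.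

How high is the saddle point? Throughout, barriers are counted from the reactant at its lowest located minimum; unless something else is named they are given in electronic energy, in the gas phase, at ωB97M-V/def2-TZVP//B3LYP-D3(BJ)/def2-SVP. The bare electronic energy comes first: the calculation gives a 37.8 kcal/mol barrier in electronic energy above the reactant at its lowest located minimum at ωB97M-V/def2-TZVP//B3LYP-D3(BJ)/def2-SVP in the gas phase. The blind forecast of 34.0 kcal/mol for the barrier in electronic energy above the reactant at its lowest located minimum at ωB97M-V/def2-TZVP//B3LYP-D3(BJ)/def2-SVP in the gas phase lies 3.8 kcal/mol under the calculated value. With zero-point energy included, the saddle point has a 33.8 kcal/mol barrier in electronic energy with zero-point energy above the reactant at its lowest located minimum at ωB97M-V/def2-TZVP//B3LYP-D3(BJ)/def2-SVP in the gas phase. The enthalpy count gives a 33.4 kcal/mol barrier in enthalpy above the reactant at its lowest located minimum at ωB97M-V/def2-TZVP//B3LYP-D3(BJ)/def2-SVP in the gas phase. The harmonic free energy then comes to a 35.1 kcal/mol barrier in free energy (harmonic, 1 atm) above the reactant at its lowest located minimum at ωB97M-V/def2-TZVP//B3LYP-D3(BJ)/def2-SVP in the gas phase. A standard state names the reference condition of a free energy: a pressure for a gas, a molar concentration for a dissolved species. On the molar scale, the harmonic treatment stands at a 35.1 kcal/mol barrier in free energy (harmonic, 1 M) above the reactant at its lowest located minimum at ωB97M-V/def2-TZVP//B3LYP-D3(BJ)/def2-SVP in the gas phase. Low modes after Grimme bring a 34.4 kcal/mol barrier in free energy (low modes after Grimme, 1 atm) above the reactant at its lowest located minimum at ωB97M-V/def2-TZVP//B3LYP-D3(BJ)/def2-SVP in the gas phase. Its molar counterpart is a 34.4 kcal/mol barrier in free energy (low modes after Grimme, 1 M) above the reactant at its lowest located minimum at ωB97M-V/def2-TZVP//B3LYP-D3(BJ)/def2-SVP in the gas phase.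

The path has a starting point of its own, the minimum at its reactant end, and from it the count gives a 35.8 kcal/mol barrier in electronic energy above the minimum at the reactant end of the path at ωB97M-V/def2-TZVP//B3LYP-D3(BJ)/def2-SVP in the gas phase.

Where does the step lead? The step comes with a reaction energy of -1.9 kcal/mol in electronic energy between the minima at the two ends of the path at ωB97M-V/def2-TZVP//B3LYP-D3(BJ)/def2-SVP in the gas phase. It also shows a reaction energy of -0.9 kcal/mol in electronic energy between the minima at the two ends of the path at B3LYP-D3(BJ)/def2-SVP in the gas phase. Last comes a reaction energy of -1.8 kcal/mol in electronic energy between the separate, relaxed molecules of the two sides at ωB97M-V/def2-TZVP//B3LYP-D3(BJ)/def2-SVP in the gas phase. The blind forecast of 2.0 kcal/mol for the reaction energy in electronic energy between the separate, relaxed molecules of the two sides at ωB97M-V/def2-TZVP//B3LYP-D3(BJ)/def2-SVP in the gas phase lies 3.8 kcal/mol over the calculated value.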